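Which bonds have to be made and broken in `CCOC(=O)[C:10](=[O:7])[CH:3]=[C:2]=[O:4].C[C:1](C(F)(F)F)=[O:8]>>CCOC(=O)[C:10]1=[CH:3][C:2](=[O:4])[O:8][C@:1](C)(C(F)(F)F)[O:7]1`, and what does the calculation give for the barrier of this step?

Two new bonds have to be made, O7-C1 and C2-O8, while O7-C10, C3-C2 and C1-O8 each drop to a single bond and C10-C3 rises to a double bond in the same step. As drawn, from left to right, this step is a [4+2] cycloaddition of an alpha-oxoketene with a carbonyl compound to a 1,3-dioxin-4-one.

The alpha-oxoketene is `CCOC(=O)[C:10](=[O:7])[CH:3]=[C:2]=[O:4]`. Its chain runs from an ethyl ester group to C10, a ketone carbon that bears O7. C10 is joined by a single bond to C3, which carries one hydrogen, and C3 is doubly bonded to C2, the ketene carbon, which is in turn doubly bonded to O4. Read along O7, C10, C3 and C2, this is a unit of four atoms with a double bond at each end and a single bond in the middle.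

The carbonyl compound is `C[C:1](=[O:8])C(F)(F)F`, a ketone whose carbonyl carbon C1 bears a methyl group and a trifluoromethyl group beside its double bond to O8. The ends of the four-atom unit are O7 and C2, and they bond to the two atoms of this carbonyl group: O7 to C1, C2 to O8.

What is new in the product, `CCOC(=O)[C:10]1=[CH:3][C:2](=[O:4])[O:8][C@:1](C)(C(F)(F)F)[O:7]1`, is a six-membered ring of O7, C1, O8, C2, C3 and C10. C1 now carries two ring oxygens beside its methyl and trifluoromethyl groups and is a stereocentre as drawn, C10 bears the ester group, and C2 bears O4 as a ring carbonyl group.

Gas phase, electronic energies, barriers from the complex of the two partners; the geometries come from B3LYP-D3(BJ)/def2-SVP. Counted from the separated molecules this step's barrier at B3LYP-D3(BJ)/def2-SVP is negative, -0.3 kcal/mol: the two first bind to a complex 8.9 kcal/mol below them, and the saddle point still lies below where they started; so the barriers here count from that complex. The depth of the complex is no sharp number here: in a double-zeta basis close partners borrow each other's basis functions, and that lowers both the complex and the transition state by a few kcal/mol against the separated molecules. This step's barrier reads 8.6 kcal/mol at B3LYP-D3(BJ)/def2-SVP and 9.5 kcal/mol at B3LYP-D3(BJ)/def2-TZVP, a move by +0.9 kcal/mol. For that change the class's median is +1.7 kcal/mol over 248 steps computed alike; eight of ten lie between +0.8 kcal/mol and +2.4 kcal/mol; this step lies inside that span. In eight of ten or more of these steps the class's median, added to the barrier at B3LYP-D3(BJ)/def2-SVP, gave the barrier at B3LYP-D3(BJ)/def2-TZVP to within 0.9 kcal/mol: on a next step of the class computed alike allow for that much. This step's own sum, 10.3 kcal/mol, misses its barrier at B3LYP-D3(BJ)/def2-TZVP by 0.8 kcal/mol: within the allowance; without the median added the miss is 0.9 kcal/mol; this step is itself among the 248 steps counted.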